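Here is what we have on the board: `O=C(Nc1ccc2ccccc2n1)c1c[n:2][n:5](-[c:3]2[c:4]([Br:9])ccc[c:8]2[F:7])[c:1]1[CH3:6]`

We start at the far left with the quinoline, whose carbon beside the ring nitrogen carries an amide nitrogen. From there we step to the carbonyl carbon, which sits on the pyrazole, and walk around that ring to N5, where a benzene ring hangs from C3. Our moving part is N5-C3, and we circle it in red. No bond forms or breaks: this is a turn about the bond between two aromatic rings, through the flat form. Let us hold the pyrazole still in our minds, swing the benzene ring, and list the neighbours that meet on the way. Next to the axis, N2 is bare, C1 bears a methyl group, C4 bears a bromine and C8 bears a fluorine. We take our numbers from a single source. Both energies and geometries are those of OrbMol v2, a neural network potential. Now we sketch the passage we are asked about. In the flat form C1 lines up with C4, and N2 with C8. The passage with C1 facing C8 was not computed.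

The forecaster pictured the rings crossed at the start, with the methyl on C1 and the bromine on C4 kept apart and little conjugation given up across such a crowded bond. The forecaster allowed a small tilt away from a true cross, reasoning that the fluorine on C8 was small and that N2 bore only a lone pair, which let the ring lean towards that side. The forecaster then judged this passage the harder of the pair, with the methyl sliding directly past the bromine while the lone pair on N2 pressed against the electron-rich fluorine. Some relief seemed available, as the pyrazole splayed its substituents outward, the angles at N5 and C3 could open, and both rings could bend out of plane. Even so, the forecaster held that a methyl against a bromine cost a great deal and that regained conjugation offered only a small return. The amide on the far side of the pyrazole was set aside, apart from a faint buttressing of the methyl.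

Now we wipe a corner of the board and write down what the calculation gives. The potential was built to copy ωB97M-V in def2-TZVPD. We follow the turn from the outset, over the top, to the finish. Numbers mean gas-phase electronic energy, measured from the first minimum. Getting over the top takes a barrier of 31.5 kcal/mol. The path was traced from one initial conformer. On the barrier the forecaster offered 24.0 kcal/mol, which is 7.5 kcal/mol too low. The end lies at 0.2 kcal/mol against the start, which counts as level. Next we draw the geometry beside the energies. At the top the twist of one ring against the other comes to 8°; it is about 75° at the outset and about 85° at the finish. On the twist at the start the forecaster gave 80°, which is about 5° too wide. The torsion angle C1-N5-C3-C8 measures 175° at the top. What gives way to let the rings through? N5-C3 moves from 1.41 Å at the outset to 1.44 Å at the top and to 1.42 Å at the finish. The angle C1-N5-C3 is 127° at the outset, 138° at the top and 127° at the finish. Last, we put our finger on the contacts at each edge of the pass. Where N2 passes C8, the nearest approach is N2···F7 at 2.41 Å. Where C1 passes C4, H6···Br9 closes to 2.65 Å at the top.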